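In `C[c:5]1[n:9][cH:8][cH:1][n:10][n:3]1.CC(=O)N(C)[CH:11]=[CH2:4]>>CC(=O)N(C)[C@H:11]1[C@@H:1]2[CH:8]=[N:9][C@@:5](C)([N:3]=[N:10]2)[CH2:4]1`, a methyl group sits on C5 of the six-membered ring and C1 carries hydrogen; on the alkene, C11 bears the amide nitrogen, which also holds a methyl and an acetyl group, and C4 is a methylene end. The step drawn here, read from left to right, is a Diels-Alder reaction of an azine with an alkene. The left side holds two molecules: `C[c:5]1[n:9][cH:8][cH:1][n:10][n:3]1`, a ring of three nitrogens and three carbons in which N3 and N10 stand next to each other and N9 lies between C5 and C8, and `[CH2:4]=[CH:11]N(C)C(C)=O`, an acetamide whose nitrogen bears the vinyl group. The right side holds one bicyclic molecule, `CC(=O)N(C)[C@@H:11]1[CH2:4][C@@:5]2(C)[N:9]=[CH:8][C@@H:1]1[N:10]=[N:3]2`. Two bonds form, C5-C4 and C1-C11, and no bond breaks. C4-C11 drops to a single bond. N3-N10 rises to a double bond, and so does N9-C8, while C5-N3, N10-C1, C5-N9 and C8-C1 each drop to a single bond. C1 and C5 are the bridgeheads of the product, linked by three bridges of two atoms each: N10 and N3, C8 and N9, C11 and C4. C11, C1 and C5 are drawn as stereocentres. Both levels are run on one set of geometries, from B3LYP-D3(BJ)/def2-SVP; each reaction energy is taken between the separate, relaxed molecules of the two sides; electronic energies in the gas phase are used throughout. This step's reaction energy is -9.0 kcal/mol at B3LYP-D3(BJ)/def2-SVP and -13.2 kcal/mol at ωB97M-V/def2-TZVP; that is a shift of -4.2 kcal/mol. For this class (586 counted steps), the same change of level shifts the reaction energy by -3.8 kcal/mol in the median, by -5.1 kcal/mol to -2.7 kcal/mol in eight of ten; among those counted, this step lies inside that span. For a further step of this class, the estimate of the reaction energy at ωB97M-V/def2-TZVP is the value at B3LYP-D3(BJ)/def2-SVP less 3.8 kcal/mol, usually to within 1.3 kcal/mol, as far as that span reaches from the median; it is the shift's spread that the margin measures: how near either level comes to the true value is another matter. This step by the rule: -9.0 kcal/mol less 3.8 kcal/mol comes to -12.8 kcal/mol, against -13.2 kcal/mol at ωB97M-V/def2-TZVP, 0.4 kcal/mol away, inside the margin.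

How often such an estimate holds was counted on some computed cases of the class; for further cases it may hold less often.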